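In `CC(C)[C:3]1=[CH:2][C@H:1](C)[C:6](=[O:8])[CH2:5]1>>CC(C)[C:3](/[CH:2]=[CH:1]\C)=[CH2:5].[C-:6]#[O+:8]` two bonds have to break, C1-C6 and C5-C6, and both of them join the carbonyl carbon C6 to the ring. No bond is drawn between atoms that start unbonded; every other change is one of bond order. The reactant is a five-membered cyclic ketone with one ring double bond, a methyl group on a stereocentre and an isopropyl group on an alkene carbon. C1 carries the methyl group, C3 carries the isopropyl group, and C2 and C3 share the ring double bond. C1-C2 rises to a double bond, C3-C5 rises to a double bond and C2-C3 drops to a single bond, so C1, C2, C3 and C5 end up as a diene chain. C6-O8 passes from the double bond of the ketone to the triple bond of the departing carbon monoxide, which is drawn with formal charges on C6 and O8. As drawn, from left to right, this step is a cheletropic loss of carbon monoxide from a cyclic ketone to a diene.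

How high does the saddle point between these structures lie? From which point is that height counted, how does it change from one level to another, and what does a surrounding medium do to it? Unless something else is named, an energy here is an electronic energy at ωB97M-V/def2-TZVP on geometries from B3LYP-D3(BJ)/def2-SVP in the gas phase, and a barrier is counted from the reactant at its lowest located minimum. The calculation finds a 60.9 kcal/mol barrier in electronic energy above the reactant at its lowest located minimum at ωB97M-V/def2-TZVP//B3LYP-D3(BJ)/def2-SVP in the gas phase for this step.

One molecule enters, so the count starts on that molecule. Its path also has a reactant end of its own, a minimum that serves as a second starting point. The same saddle point has a 60.9 kcal/mol barrier in electronic energy above the minimum at the reactant end of the path at ωB97M-V/def2-TZVP//B3LYP-D3(BJ)/def2-SVP in the gas phase.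

The geometries can stay fixed while the level changes. On the geometries optimised at B3LYP-D3(BJ)/def2-SVP, the saddle point's and those of the minima on both sides, the barrier in electronic energy above the reactant at its lowest located minimum in the gas phase comes to 57.6 kcal/mol at B3LYP-D3(BJ)/def2-SVP, 55.5 kcal/mol at B3LYP-D3(BJ)/6-31G(d), 59.9 kcal/mol at M06-2X/6-31G(d), 58.7 kcal/mol at M06-2X/def2-TZVP and 60.9 kcal/mol at ωB97M-V/def2-TZVP. Some of these values can also be read as a shift against the level of the geometries themselves. Set against B3LYP-D3(BJ)/def2-SVP, B3LYP-D3(BJ)/6-31G(d)//B3LYP-D3(BJ)/def2-SVP lowers the barrier, counted from the reactant at its lowest located minimum, by 2.0 kcal/mol, both in electronic energy in the gas phase. Next, set against B3LYP-D3(BJ)/def2-SVP, M06-2X/6-31G(d)//B3LYP-D3(BJ)/def2-SVP raises the barrier, counted from the reactant at its lowest located minimum, by 2.4 kcal/mol, both in electronic energy in the gas phase. Finally in this series, set against B3LYP-D3(BJ)/def2-SVP, M06-2X/def2-TZVP//B3LYP-D3(BJ)/def2-SVP raises the barrier, counted from the reactant at its lowest located minimum, by 1.1 kcal/mol, both in electronic energy in the gas phase.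

The last variation concerns the surrounding medium, with two solvents, each under two continuum models. With the first solvent, going from the gas phase to a conductor-like polarizable continuum model of toluene at B3LYP-D3(BJ)/def2-SVP, in electronic energy, raises the barrier, counted from the reactant at its lowest located minimum, by 1.1 kcal/mol. Under its second model, going from the gas phase to the SMD (solvation model based on density) continuum model of toluene at B3LYP-D3(BJ)/def2-SVP, in electronic energy, raises the barrier, counted from the reactant at its lowest located minimum, by 2.6 kcal/mol. For the other solvent, going from the gas phase to a conductor-like polarizable continuum model of acetonitrile at B3LYP-D3(BJ)/def2-SVP, in electronic energy, raises the barrier, counted from the reactant at its lowest located minimum, by 2.0 kcal/mol. Under its second model, going from the gas phase to the SMD (solvation model based on density) continuum model of acetonitrile at B3LYP-D3(BJ)/def2-SVP, in electronic energy, raises the barrier, counted from the reactant at its lowest located minimum, by 3.4 kcal/mol.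

Where does the step lead? It ends at the diene `C=C(/C=C\C)C(C)C` and carbon monoxide, `[C-]#[O+]`. The energy balance of the step appears as a reaction energy in electronic energy between the minima at the two ends of the path at B3LYP-D3(BJ)/def2-SVP in the gas phase that comes to 29.4 kcal/mol. Beside it stands a reaction energy in electronic energy between the minima at the two ends of the path at ωB97M-V/def2-TZVP//B3LYP-D3(BJ)/def2-SVP in the gas phase that comes to 25.7 kcal/mol.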